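Student: How would I estimate the barrier of this fragmentation, and tell which of the two bonds at nitrogen has changed further at the saddle point?

The problem as it is set: consider the step `C=[C:7]([O:4][C:5](=O)O)[N:8](C)N>>C[N:8](N)[C:5](=O)O.C=[C:7]=[O:4]`. How high is the barrier above the reactant, and which is further along at the transition state, N8-C5 or N8-C7? The answer is wanted in the following convention. The RGD1 data set gives the saddle point and the energies: electronic energies at B3LYP-D3/TZVP in the gas phase, each side as the set optimised it, each molecule on its own. Ours, on the set's geometries, are the bond orders (Wiberg, IAO basis) and the IAO charges, at B3LYP-D3(BJ)/def2-SVP. The set assigned the saddle point to this reaction with a trained classifier, and it reports no path followed from it at a DFT level.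

Begin with the drawn structures. In the reactant, C7 carries both O4 and N8, and O4 carries the carboxyl carbon C5. In the products, C5 sits on N8, while C7 and O4 belong to the second molecule. So N8-C5 forms, C5-O4 breaks and N8-C7 breaks. The reacting atoms C5, O4, C7 and N8 form a ring of four atoms at the transition state.

The forecaster reasoned that such a small ring should be costly to reach. It thought that the lone pair on nitrogen would have to give up its conjugation with the alkene to attack C5. The forecaster judged that the electrophilic carbonyl carbon and the amino group on N8 would soften this cost. For the geometry, the forecaster expected the carboxyl transfer to be the main event at the saddle point, so that C5-O4 should be strongly stretched. The forecaster thought that N8-C7 would be weakened but would not yet be broken.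

Now the energies. The climb comes out as a barrier above the reactant that comes to 29.1 kcal/mol. On this height, the blind forecast of 43.0 kcal/mol for the barrier came out 13.9 kcal/mol too high. The two sides compare through a reaction energy of -0.2 kcal/mol. The way back has a 29.2 kcal/mol reverse barrier above the separate products.

Next the geometry. The optimised saddle point shows N8-C5 at 1.63 Å and C5-O4 at 1.87 Å and N8-C7 at 1.52 Å at the transition state. The forecast of 1.95 Å for C5-O4 came out 0.08 Å too long, which counts as a hit. As for the bond from nitrogen to C7, the forecast of 1.60 Å for N8-C7 came out 0.08 Å too long, which counts as a hit.

What remains is how far each bond at nitrogen has come: N8-C5 stands at 57% of its change in bond order, and N8-C7 stands at 21% of its change in bond order.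

Answer: a barrier of 29.1 kcal/mol above the reactant at B3LYP-D3/TZVP; N8-C5 further along than N8-C7 at the transition state.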